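How close can a forecast from the structures alone come to the barrier and the bond lengths of this step?

The forecaster could see the reactants, the products and the bonds that change. It could see no number of the calculation. The step as drawn is `[C@H]1(OCc2ccccc2)[C@@H]2CN(Cc3ccccc3)[C@H](CC1)C[N:2]2C.[Br:3][CH2:4]c1ccc(cc1)F>>C[N@@+:2]1([CH2:4]c2ccc(F)cc2)C[C@H]2CC[C@@H](OCc3ccccc3)[C@@H]1CN2Cc1ccccc1.[Br-:3]`. The drawing shows an SN2 attack on an alkyl halide by a tertiary amine.

Read the labels with care. N2 is the ring nitrogen that bears the methyl group, and C4 is the methylene carbon between the fluorophenyl ring and Br3. N2-C4 forms and C4-Br3 breaks. Both reactants are neutral; the products are a cation with its positive charge on N2 and a bromide anion.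

From these structures the forecaster reasoned that only the attraction between the two developing ions would stabilise the separating charge. The forecaster argued that the aromatic ring next to C4 should stabilise the partial positive charge there. It thought the para fluorine would have little net effect. The forecaster judged that bromide would be a good leaving group, and that this should lower the barrier. The ring system was thought to tie back the alkyl groups of N2, and that should improve access to its lone pair. Against this, the new group would need room beside the methyl group and the ring. The forecaster reasoned that contact between the aromatic rings of the two partners would have to be given up, and that this should raise the barrier. It concluded with one figure for the barrier. It expected C4-Br3 to be stretched from its normal length and N2-C4 to stay longer than a finished bond.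

Behind both energies and geometries stands a neural network potential named OrbMol v2. The measure is gas-phase electronic energy, from the complex of the two partners, where nothing else is named.

For the height of the step, the calculation returns a barrier of 25.2 kcal/mol. The blind guess of 19.0 kcal/mol for the barrier proved 6.2 kcal/mol too low. The path began from a single starting conformer.

The charges and the Wiberg bond orders were taken from GFN2-xTB. As for charge, the substrate has given up charge at the transition state, and the fluorobenzyl bromide has taken up charge at the transition state. The two bonds show N2-C4 with a bond order of 0.34 in the transition state and C4-Br3 with a bond order of 0.44.

On the bromine side, the optimised structures have C4-Br3 at 1.97 Å at the start of the path and C4-Br3 measuring 2.60 Å in the transition state. The forecast of 2.50 Å for C4-Br3 ended up 0.10 Å too short.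

On the nitrogen side, the computation yields N2-C4 at 1.54 Å at the end of the path and N2-C4 measuring 2.04 Å in the transition state. The forecast of 2.10 Å for N2-C4 ended up 0.06 Å too long. The potential approximates ωB97M-V/def2-TZVPD.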